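`[N-:7]=[N+:3]=[O:1].FC(F)(F)c1ccc([C:8]#[CH:4])cc1`

Which bonds have to be made and broken among O1, N3, N7, C8 and C4 in `[N-:7]=[N+:3]=[O:1].FC(F)(F)c1ccc([C:8]#[CH:4])cc1>>FC(F)(F)c1ccc(-[c:8]2[o:1][n:3][n:7][cH:4]2)cc1`?

As drawn, from left to right, this step is a 1,3-dipolar cycloaddition of nitrous oxide to an alkyne.

Two bonds have to be made: O1-C8 forms at one end of the alkyne, and N7-C4 forms at its other end. No atom leaves either molecule, and no bond is drawn as breaking outright. What the drawing does change is bond multiplicity: O1-N3 and N3-N7 are each drawn double in nitrous oxide, C8-C4 is drawn triple in the alkyne, and each of these stands as a ring bond in the product.

Now the molecules themselves. Nitrous oxide is a chain of three atoms, N7, N3 and O1 in that sequence. The central N3 carries a formal positive charge, the terminal N7 carries a formal negative charge, and O1 at the opposite terminus carries no formal charge. The alkyne has its triple bond at the end of the molecule: C4 carries one hydrogen, and C8 carries a benzene ring. A trifluoromethyl group sits on that benzene ring, on the carbon opposite the one joined to C8. In the product, O1, N3, N7, C4 and C8 make up a five-membered ring with no formal charges as drawn. The benzene ring stands on C8, the ring neighbour of O1, and the hydrogen stands on C4, the ring neighbour of N7.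

Barriers are heights above the separated molecules; a solvent model enters by single points alone, on the geometries optimised in the gas phase; the barriers told here are electronic energies, all at B3LYP-D3(BJ)/def2-SVP. This step's barrier stands at 25.1 kcal/mol in a conductor-like polarizable continuum model of acetonitrile and at 23.9 kcal/mol in the SMD (solvation model based on density) continuum model of acetonitrile, and the shift is -1.2 kcal/mol. With 119 steps of this class counted, the shift of the barrier has -1.1 kcal/mol as its median and -1.3 kcal/mol to -0.7 kcal/mol as the span of eight in ten; this step belongs to those counted and lies within that span. If a further step of this class is in question, take 1.1 kcal/mol off its barrier in the conductor-like model of acetonitrile to estimate the one in the SMD model of acetonitrile, in most cases within 0.4 kcal/mol, the farthest that the span runs from its median; what the margin covers is the shift's spread among the counted steps, not a model's error. Worked through for this step, 25.1 kcal/mol less 1.1 kcal/mol equals 24.0 kcal/mol, while the SMD model of acetonitrile gives 23.9 kcal/mol, so that 0.1 kcal/mol lies between the two, inside the margin; with nothing taken off the gap would be 1.2 kcal/mol.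

How often such an estimate holds was counted on some computed cases of the class; for further cases it may hold less often.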